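Bonds to make and bonds to take down to single, labels as drawn: `O=[C:4]=[CH:8]F.COC[CH:5]=[O:1]>>COC[C@H:5]1[C@@H:8](F)[C:4](=O)[O:1]1`. As drawn, from left to right, this step is a [2+2] cycloaddition of a ketene with a carbonyl compound to a beta-lactone.

Two partners, two reacting atoms each. The ketene `O=[C:4]=[CH:8]F` is fluoroketene. C4 is its central carbon, double-bonded to C8 on one side and to an unlabelled oxygen on the other. C8 is the end carbon and carries one fluorine and one hydrogen. The carbonyl partner `COC[CH:5]=[O:1]` is methoxyacetaldehyde. C5 is its aldehyde carbon, carrying one hydrogen and a methoxymethyl group, and O1 is its carbonyl oxygen.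

Now the changes, one at a time. C8-C5 forms: a new carbon-carbon bond from the fluorine-bearing carbon to the aldehyde carbon. C4-O1 forms: a new carbon-oxygen bond from the central ketene carbon to the aldehyde oxygen. C8-C4 drops to a single bond. C5-O1 drops to a single bond. The double bond from C4 to the unlabelled oxygen stays as drawn. Nothing leaves either partner, and every atom of both ends up in one molecule.

What is new in the product `COC[C@@H:5]1[O:1][C:4](=O)[C@@H:8]1F` is a four-membered ring, running O1, C4, C8, C5. C4 is now the ring's carbonyl carbon, bound to O1. C8 is a ring carbon bearing fluorine and hydrogen, and C5 is a ring carbon bearing hydrogen and the methoxymethyl group. C5 and C8 are both drawn as stereocentres.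

Gas phase, electronic energies, barriers from the separated molecules; the geometries come from B3LYP-D3(BJ)/def2-SVP. From B3LYP/def2-SVP to B3LYP-D3(BJ)/def2-SVP this step's barrier goes from 13.1 kcal/mol to 7.8 kcal/mol: by -5.3 kcal/mol. Among the 357 steps of its class computed alike the median move is -5.8 kcal/mol; between -7.6 kcal/mol and -4.4 kcal/mol lie eight of ten: this step lies inside that span. What to allow for on a next step of this class computed alike: 1.8 kcal/mol around the barrier at B3LYP/def2-SVP with the class's median added, as in eight of ten or more of these steps. Held against this step: the sum, 7.3 kcal/mol, lies 0.5 kcal/mol from the barrier at B3LYP-D3(BJ)/def2-SVP, 7.8 kcal/mol: inside the allowance.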